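Look at the groups in `CO[C@H:2]1[CH:4]=[C:7](Cl)[C:8]1=O`. It is a four-membered ring. C2 carries a methoxy group and a hydrogen, C7 carries a chlorine atom, and C4 carries only a hydrogen. C8 is the carbonyl carbon, bonded to both C2 and C7, and C4 has a double bond to C7. Now here is the step as drawn: `CO[C@H:2]1[CH:4]=[C:7](Cl)[C:8]1=O>>CO/[CH:2]=[CH:4]\[C:7](Cl)=[C:8]=O`.

The step drawn here, read from left to right, is an electrocyclic ring opening of a cyclobutenone to a vinylketene.

What has to change? Go round the ring and you can read it off. C8-C2 breaks. C8-C7 rises to a double bond, C4-C2 rises to a double bond, and C7-C4 drops to a single bond. Where do the groups end up? The methoxy group stays on C2, and the chlorine atom stays on C7.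

The saddle point of this step and the minima on both sides were optimised at B3LYP-D3(BJ)/def2-SVP in gas phase, and every other level here is a single point on those geometries. You have three questions to keep in mind. How high is the barrier? How much does that number differ from one level to another? What does the reaction energy come to at each level?

Barriers are counted from the reactant at its lowest located minimum; unless something else is named they are given in electronic energy, in the gas phase, at B3LYP-D3(BJ)/def2-SVP.

Take the shifts before the barriers themselves. What does B3LYP/6-31G(d) do? In electronic energy in the gas phase, the change from B3LYP-D3(BJ)/def2-SVP to B3LYP/6-31G(d)//B3LYP-D3(BJ)/def2-SVP raises the barrier, counted from the reactant at its lowest located minimum, by 1.7 kcal/mol. And M06-2X/def2-TZVP? In electronic energy in the gas phase, the change from B3LYP-D3(BJ)/def2-SVP to M06-2X/def2-TZVP//B3LYP-D3(BJ)/def2-SVP raises the barrier, counted from the reactant at its lowest located minimum, by 4.8 kcal/mol. What about PBE0-D3(BJ)/def2-TZVP? In electronic energy in the gas phase, the change from B3LYP-D3(BJ)/def2-SVP to PBE0-D3(BJ)/def2-TZVP//B3LYP-D3(BJ)/def2-SVP raises the barrier, counted from the reactant at its lowest located minimum, by 3.0 kcal/mol. And ωB97M-V/def2-TZVP? In electronic energy in the gas phase, the change from B3LYP-D3(BJ)/def2-SVP to ωB97M-V/def2-TZVP//B3LYP-D3(BJ)/def2-SVP raises the barrier, counted from the reactant at its lowest located minimum, by 6.0 kcal/mol.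

Now the barriers themselves, in the same order of levels, headed by the level of the geometry. The barrier in electronic energy above the reactant at its lowest located minimum in the gas phase, always with the saddle point and the minima on both sides as optimised at B3LYP-D3(BJ)/def2-SVP, comes to 32.6 kcal/mol at B3LYP-D3(BJ)/def2-SVP, 34.3 kcal/mol at B3LYP/6-31G(d), 37.4 kcal/mol at M06-2X/def2-TZVP, 35.6 kcal/mol at PBE0-D3(BJ)/def2-TZVP and 38.6 kcal/mol at ωB97M-V/def2-TZVP.

What about the two ends of the step, the ring `CO[C@H]1C=C(Cl)C1=O` and the open chain `CO/C=C\C(Cl)=C=O`? For the step as drawn, the calculation has a reaction energy in electronic energy between the separate, relaxed molecules of the two sides at B3LYP-D3(BJ)/def2-SVP in the gas phase that comes to -2.2 kcal/mol. In the same order of levels come a reaction energy in electronic energy between the separate, relaxed molecules of the two sides at B3LYP/6-31G(d)//B3LYP-D3(BJ)/def2-SVP in the gas phase that comes to 0.8 kcal/mol and a reaction energy in electronic energy between the separate, relaxed molecules of the two sides at M06-2X/def2-TZVP//B3LYP-D3(BJ)/def2-SVP in the gas phase that comes to -0.1 kcal/mol. Then you have a reaction energy in electronic energy between the separate, relaxed molecules of the two sides at PBE0-D3(BJ)/def2-TZVP//B3LYP-D3(BJ)/def2-SVP in the gas phase that comes to 3.0 kcal/mol and a reaction energy in electronic energy between the separate, relaxed molecules of the two sides at ωB97M-V/def2-TZVP//B3LYP-D3(BJ)/def2-SVP in the gas phase that comes to 1.9 kcal/mol.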